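`[OH:7][N:2]=[CH2:8].[H]/[N:1]=[N:3]\N=C`

Two bonds have to be made and one broken. N2-N3 forms between the two molecules, H7-N1 forms as well, and O7-H7 breaks. The hydrogen H7 leaves the oxygen of `[OH:7][N:2]=[CH2:8]` and ends on the terminal nitrogen N1 of `[H]/[N:1]=[N:3]\N=C`, while N2 of the oxime becomes attached to N3.

What does the product look like? In `C=N[N:3]([N+:2]([O-:7])=[CH2:8])[NH2:1]` the nitrogen N2 carries a formal positive charge and O7 a formal negative one, and C8 is still drawn doubly bonded to N2. N3-N1, drawn as a double bond in the reactant, drops to a single bond.

How are the reacting atoms arranged at the saddle point? H7, O7, N2, N3 and N1 form a ring of five atoms there, so that the hydrogen is handed over across the same ring in which the nitrogen-nitrogen link is made.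

How high is the barrier of this step, and how does the number move when the level is changed while the geometries are kept? A convention comes in here: unless something else is named, an energy here is an electronic energy at B3LYP-D3(BJ)/def2-SVP in the gas phase, and a barrier is counted from the separated molecules. All structures were optimised at B3LYP-D3(BJ)/def2-SVP, and for this step that optimisation yields a 14.5 kcal/mol barrier in electronic energy above the separated molecules at B3LYP-D3(BJ)/def2-SVP in the gas phase.

What does the parent level give on these structures? The single points return an 18.2 kcal/mol barrier in electronic energy above the separated molecules at B3LYP/def2-SVP//B3LYP-D3(BJ)/def2-SVP in the gas phase. As for the shift, set against B3LYP-D3(BJ)/def2-SVP, B3LYP/def2-SVP//B3LYP-D3(BJ)/def2-SVP raises the barrier, counted from the separated molecules, by 3.7 kcal/mol, both in electronic energy in the gas phase.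

What happens on going to the next level by name? Here the step has a 31.5 kcal/mol barrier in electronic energy above the separated molecules at M06-2X/def2-TZVP//B3LYP-D3(BJ)/def2-SVP in the gas phase. In terms of the difference, set against B3LYP-D3(BJ)/def2-SVP, M06-2X/def2-TZVP//B3LYP-D3(BJ)/def2-SVP raises the barrier, counted from the separated molecules, by 17.0 kcal/mol, both in electronic energy in the gas phase.

And the remaining level? For it the calculation finds a 32.1 kcal/mol barrier in electronic energy above the separated molecules at ωB97M-V/def2-TZVP//B3LYP-D3(BJ)/def2-SVP in the gas phase. Set against B3LYP-D3(BJ)/def2-SVP, ωB97M-V/def2-TZVP//B3LYP-D3(BJ)/def2-SVP raises the barrier, counted from the separated molecules, by 17.6 kcal/mol, both in electronic energy in the gas phase.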